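Two bonds have to be made and two broken in `CC(C)(C#N)[S:7]C.C1CC1[C:3](=[O:4])[O:5][OH:9]>>CC(C)(C#N)[S@:7](C)=[O:9].C1CC1[C:3]([OH:4])=[O:5]`: S7-O9 and H9-O4 form, while O9-H9 and O9-O5 break. On the peracid side, C3 carries O4 and O5, and as drawn O5-C3 rises to a double bond while C3-O4 drops to a single bond. S7 bears a methyl group and a carbon with two further methyl groups and the cyano group, and in the product it also bears O9. H9 ends on O4, in the carboxylic acid.

As drawn, from left to right, this step is an oxidation of a sulfide or thiophene at sulfur by a peracid. The barrier is computed for the neutral sulfide and the neutral peracid in the gas phase, so it gives no rate, and this step alone does not show how a sulfide compares with its sulfoxide.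

How high is the saddle point of this step, and where do the products lie? The saddle point and the minima on both sides were optimised at B3LYP-D3(BJ)/def2-SVP, and each other level here is a single point on those optimised structures. Energies are given in electronic energy at B3LYP-D3(BJ)/def2-SVP in the gas phase and a barrier is counted from the separated molecules, unless something else is named. The calculation arrives at a 3.9 kcal/mol barrier in electronic energy above the separated molecules at B3LYP-D3(BJ)/def2-SVP in the gas phase. For the step as a whole, it has a -32.8 kcal/mol reaction energy in electronic energy between the separate, relaxed molecules of the two sides at B3LYP-D3(BJ)/def2-SVP in the gas phase.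

What does B3LYP/def2-SVP give? This single point comes to a 9.0 kcal/mol barrier in electronic energy above the separated molecules at B3LYP/def2-SVP//B3LYP-D3(BJ)/def2-SVP in the gas phase. Its figure for the whole step is a -31.4 kcal/mol reaction energy in electronic energy between the separate, relaxed molecules of the two sides at B3LYP/def2-SVP//B3LYP-D3(BJ)/def2-SVP in the gas phase. With B3LYP-D3(BJ)/def2-SVP as the reference, B3LYP/def2-SVP//B3LYP-D3(BJ)/def2-SVP gives a barrier, counted from the separated molecules, that is 5.1 kcal/mol higher, in electronic energy in the gas phase.

Another basis set comes next: what of B3LYP/6-31G(d)? Here the saddle point stands at a 9.6 kcal/mol barrier in electronic energy above the separated molecules at B3LYP/6-31G(d)//B3LYP-D3(BJ)/def2-SVP in the gas phase. The step as a whole has a -31.0 kcal/mol reaction energy in electronic energy between the separate, relaxed molecules of the two sides at B3LYP/6-31G(d)//B3LYP-D3(BJ)/def2-SVP in the gas phase. With B3LYP-D3(BJ)/def2-SVP as the reference, B3LYP/6-31G(d)//B3LYP-D3(BJ)/def2-SVP gives a barrier, counted from the separated molecules, that is 5.7 kcal/mol higher, in electronic energy in the gas phase.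

And B3LYP-D3(BJ)/def2-TZVP, the level of the optimisation with its basis set exchanged? The computed saddle point lies at a 5.9 kcal/mol barrier in electronic energy above the separated molecules at B3LYP-D3(BJ)/def2-TZVP//B3LYP-D3(BJ)/def2-SVP in the gas phase. Between the two sides, this level has a -45.3 kcal/mol reaction energy in electronic energy between the separate, relaxed molecules of the two sides at B3LYP-D3(BJ)/def2-TZVP//B3LYP-D3(BJ)/def2-SVP in the gas phase. With B3LYP-D3(BJ)/def2-SVP as the reference, B3LYP-D3(BJ)/def2-TZVP//B3LYP-D3(BJ)/def2-SVP gives a barrier, counted from the separated molecules, that is 2.0 kcal/mol higher, in electronic energy in the gas phase.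

Two other functionals remain. What does M06-2X/def2-TZVP give? Its single point comes to a 19.6 kcal/mol barrier in electronic energy above the separated molecules at M06-2X/def2-TZVP//B3LYP-D3(BJ)/def2-SVP in the gas phase. The whole step there has a -43.9 kcal/mol reaction energy in electronic energy between the separate, relaxed molecules of the two sides at M06-2X/def2-TZVP//B3LYP-D3(BJ)/def2-SVP in the gas phase. With B3LYP-D3(BJ)/def2-SVP as the reference, M06-2X/def2-TZVP//B3LYP-D3(BJ)/def2-SVP gives a barrier, counted from the separated molecules, that is 15.7 kcal/mol higher, in electronic energy in the gas phase.

Last, what of ωB97X-D/def2-SVP? This single point yields a 14.7 kcal/mol barrier in electronic energy above the separated molecules at ωB97X-D/def2-SVP//B3LYP-D3(BJ)/def2-SVP in the gas phase. For the whole step it has a -32.3 kcal/mol reaction energy in electronic energy between the separate, relaxed molecules of the two sides at ωB97X-D/def2-SVP//B3LYP-D3(BJ)/def2-SVP in the gas phase. With B3LYP-D3(BJ)/def2-SVP as the reference, ωB97X-D/def2-SVP//B3LYP-D3(BJ)/def2-SVP gives a barrier, counted from the separated molecules, that is 10.8 kcal/mol higher, in electronic energy in the gas phase. Outside that comparison, ωB97M-V/def2-TZVP, which benchmarks usually find more accurate, gives this step a barrier of 16.4 kcal/mol and a reaction energy of -43.8 kcal/mol on the same geometries.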